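Someone who sees only the structures looks at silicon to begin with: `Clc1ccc([SiH2:1][CH2:4][C:6]#[N:5])cc1>>Clc1ccc([SiH2:1][N:5]=[C:6]=[CH2:4])cc1`. On the left Si1 is bonded to C4, the methylene carbon that carries the cyano group; on the right Si1 is bonded to N5, the end of a chain of C4, C6 and N5 joined by two double bonds. The para-chlorophenyl group stays on silicon on both sides. Si1-C4 breaks and Si1-N5 forms. As drawn, C4-C6 rises to a double bond, while the triple bond C6-N5 becomes a double bond. The step drawn here, read from left to right, is a 1,3 shift of silicon from carbon to nitrogen in alpha-silyl nitriles.

The forecaster pictured Si1 bridging C4 and N5 at the transition state. It reasoned that the two bond changes had to be coupled through a cyclic arrangement of Si1, C4, C6 and N5. Silicon would be five-coordinate in that arrangement, with the triple bond relaxing and C4-C6 taking on double-bond character. The forecaster argued that silicon would tolerate such bridging far better than carbon, and that this would make the shift feasible at all. Two things should still cost energy. The forecaster judged the cyclic arrangement to be a burden. It also thought the nitrile nitrogen a weak donor, able to reach silicon only end-on. The barrier should come from these two costs, and the forecaster attached a figure to it. The forecaster thought the aryl ring would stay mainly a spectator.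

The forecaster expected the product to be somewhat less stable than the reactant. It concluded that the transition state should sit near the middle of the path. Both partial bonds should then be clearly stretched beyond ordinary single bonds to silicon. The forecaster reasoned from those ordinary lengths, and it judged each partial bond separately. The forming Si1-N5 bond should come out the shorter of the two, with the breaking Si1-C4 bond the longer.

The height of the barrier is the question to take up next. The setting, unless another is named: electronic energy with zero-point energy, ωB97M-V/def2-TZVP//B3LYP-D3(BJ)/def2-SVP, the gas phase, with a barrier measured from the minimum at the reactant end of the path. The climb comes out as a barrier that comes to 50.3 kcal/mol in electronic energy with zero-point energy above the minimum at the reactant end of the path at ωB97M-V/def2-TZVP//B3LYP-D3(BJ)/def2-SVP in the gas phase. The blind forecast of 38.0 kcal/mol for the barrier in electronic energy with zero-point energy above the minimum at the reactant end of the path at ωB97M-V/def2-TZVP//B3LYP-D3(BJ)/def2-SVP in the gas phase proved 12.3 kcal/mol too low. Next comes a reaction energy that comes to 9.3 kcal/mol in electronic energy with zero-point energy between the minima at the two ends of the path at ωB97M-V/def2-TZVP//B3LYP-D3(BJ)/def2-SVP in the gas phase. The path runs in one stage.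

What does the geometry look like at the top of the climb? The bond to carbon runs from Si1-C4 measuring 1.92 Å at the reactant end of the path to Si1-C4 measuring 2.46 Å at the transition state. The forecast of 2.25 Å for Si1-C4 proved 0.21 Å too short. The bond to nitrogen can be traced back from Si1-N5 measuring 1.75 Å at the product end of the path to Si1-N5 measuring 2.19 Å at the transition state. The forecast of 2.05 Å for Si1-N5 proved 0.14 Å too short, which counts as a hit.

How are the electrons shared out on the way there? The charges are IAO charges and the bond orders are of Wiberg's kind, in the IAO basis, at B3LYP-D3(BJ)/def2-SVP. Silicon carries a charge of 0.80 e on Si1 at the reactant end of the path and then a charge of 0.96 e on Si1 at the transition state. The nitrogen atom N5 shows a charge of -0.25 e on N5 at the reactant end of the path and then a charge of -0.39 e on N5 at the transition state. The methylene carbon C4 shows a charge of -0.55 e on C4 at the reactant end of the path and then a charge of -0.52 e on C4 at the transition state.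

How far have the bonds come? The two bonds to silicon carry a bond order of 0.25 for Si1-C4 and a bond order of 0.25 for Si1-N5. The chain from C4 to N5 carries a bond order of 1.36 for C4-C6 and a bond order of 2.29 for C6-N5. Si1-C4 has covered 73% of the way to its product bond order, and Si1-N5 has covered 27% of the way to its product bond order. At the transition state, Si1-C4 is further along than Si1-N5. The two forming and breaking bonds have made 50% of their change in bond order on average at the transition state, with a synchronicity of 0.53 at the transition state. The blind forecast that the transition state would be central holds: the transition state is central.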